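`C[Se@:7](=[O:4])[C@:2](C)(CCC1CC1)[CH3:6]`

Notes to self on this pair, reading the structures first. The cyclopropyl member starts from `C[Se@](=O)C(C)(C)CCC1CC1` and the propanoyl member from `CCC(=O)CCC(C)(C)[Se@@](C)=O`. In each, C2 carries selenium, the methyl carbon C6, a second methyl group and the chain; Se7 carries O4 and a methyl group. H6 sits on C6, next to C2. Drawn out for the cyclopropyl member: `C[Se@:7](=[O:4])[C@:2](C)(CCC1CC1)[CH3:6]>>C[Se:7][OH:4].C[C:2](CCC1CC1)=[CH2:6]`. H6-O4 forms, H6-C6 breaks, C2-Se7 breaks, Se7-O4 drops to a single bond and C6-C2 rises to a double bond. The propanoyl member has the same bonds on its list. The one change sits on neither a reacting atom nor a neighbour of one: the chain from C2 runs through two methylene groups and ends in a cyclopropyl ring in one member and a propanoyl carbonyl in the other.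

The forecaster reasoned that any influence would have to be inductive or through space. It expected the cyclopropyl ring to leave C2-Se7 and H6 almost as a plain alkyl chain would. The forecaster thought the propanoyl carbonyl would pull weakly on electrons and slightly destabilize the partial positive charge expected on C2. It reasoned that any contact of the carbonyl oxygen in the reactant would lower the starting point and raise the barrier. The forecaster expected the cyclopropyl member to have the lower barrier and expected the gap to stay small, since the change was remote.

Unless something else is named, an energy here is an electronic energy at ωB97M-V/def2-TZVP on geometries from B3LYP-D3(BJ)/def2-SVP in the gas phase and a barrier is counted from the reactant at its lowest located minimum. On the ordering of the two members, the blind forecast that the cyclopropyl member would have the lower barrier holds: the barrier in electronic energy above the reactant at its lowest located minimum at ωB97M-V/def2-TZVP//B3LYP-D3(BJ)/def2-SVP in the gas phase for the propanoyl member, 27.7 kcal/mol, is higher than that for the cyclopropyl member, 24.7 kcal/mol. The blind forecast of 1.5 kcal/mol for the gap by which the cyclopropyl member would lie below the other, both barriers taken in electronic energy above the reactant at its lowest located minimum at ωB97M-V/def2-TZVP//B3LYP-D3(BJ)/def2-SVP in the gas phase, came out 1.5 kcal/mol too small, which counts as a hit. Read from one member to the other, the barrier in electronic energy above the reactant at its lowest located minimum at ωB97M-V/def2-TZVP//B3LYP-D3(BJ)/def2-SVP in the gas phase of the cyclopropyl member lies 3.0 kcal/mol below that of the propanoyl member.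

Now the transition state of each member. By bond order is meant the Wiberg bond order in the IAO basis, by charge the IAO charge, at B3LYP-D3(BJ)/def2-SVP. Taking C2-Se7 and then the two bonds at H6, the two members are about the same in the H6-O4 distance, the H6-C6 distance, the C2-Se7 distance, the charge on H6, the charge on C6, the charge on C2 and the charge on O4, all at the transition state. On the hydrogen transfer itself, H6-C6 and H6-O4 are about equally far along at the transition state of the cyclopropyl member. For the other member, H6-C6 and H6-O4 are about equally far along at the transition state of the propanoyl member. Along the path, the transition state is central in both members. The atom to look at next is Se7, where the charge on Se7 at the transition state of the cyclopropyl member, 0.65 e, is more negative than that at the transition state of the propanoyl member, 0.68 e.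

At the end of the step, the reaction energy in electronic energy between the separate, relaxed molecules of the two sides at ωB97M-V/def2-TZVP//B3LYP-D3(BJ)/def2-SVP in the gas phase for the cyclopropyl member, 2.4 kcal/mol, is lower than that for the propanoyl member, 5.6 kcal/mol. For comparison, the barrier in electronic energy above the reactant at its lowest located minimum at B3LYP-D3(BJ)/def2-SVP in the gas phase for the propanoyl member, 18.9 kcal/mol, is higher than that for the cyclopropyl member, 16.6 kcal/mol.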